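`[F:9][C:1][F:4].CC(C)(c1c(F)c(F)c(F)c(F)c1F)[C:2]#[CH:5]>>CC(C)(c1c(F)c(F)c(F)c(F)c1F)[C:2]1=[CH:5][C@:1]1([F:9])[F:4]`

`[F:9][C:1][F:4].CC(C)(c1cccc(F)c1)[C:2]#[CH:5]>>CC(C)(c1cccc(F)c1)[C:2]1=[CH:5][C@@:1]1([F:9])[F:4]`

The two reactions drawn here belong to one class: read from left to right, each is an addition of a singlet carbene to an alkyne (a cyclopropene forms).

What stays the same in the pentafluorophenyl member and the 3-fluorophenyl member is the carbene and the reacting part of the alkyne. The carbene is difluorocarbene, `[F:9][C:1][F:4]`: one carbon, C1, that carries F9 and F4 and nothing else. The alkyne is terminal, with a hydrogen on C5 and a quaternary carbon on C2. That quaternary carbon holds two methyl groups and an aromatic ring. In both members two bonds form, C1-C5 and C1-C2, which join the carbene carbon to each alkyne carbon, and no bond breaks as drawn. The link between C5 and C2 is drawn triple in the alkyne and double in the product.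

The one group that is changed is the aromatic ring. In the pentafluorophenyl member each of the five free ring carbons bears a fluorine. In the 3-fluorophenyl member one fluorine stands meta to the ring's point of attachment, and the other four free positions bear hydrogen. This ring sits on neither reacting alkyne carbon and next to neither: the quaternary carbon stands between it and C2, so the changed group lies further off. Each product is a cyclopropene whose ring is built from C1, C2 and C5, with both fluorines on C1, the hydrogen on C5 and the quaternary carbon on C2.

At 1.0 kcal/mol or less a gap counts as too close to call; either member's barrier starts from the separated molecules; the numbers compared are electronic energies in the gas phase; the energies at both levels rest on the geometries optimised at B3LYP-D3(BJ)/def2-SVP. The pentafluorophenyl member comes to a barrier of 8.1 kcal/mol at B3LYP/def2-SVP, the 3-fluorophenyl member to one of 10.1 kcal/mol: the two lie 2.0 kcal/mol apart, and the pentafluorophenyl member has the lower barrier. The barriers at B3LYP-D3(BJ)/def2-SVP are 3.1 kcal/mol for the pentafluorophenyl member and 5.7 kcal/mol for the 3-fluorophenyl member; the gap is 2.6 kcal/mol, and the lower barrier is the pentafluorophenyl member's. The change from B3LYP/def2-SVP to B3LYP-D3(BJ)/def2-SVP moves the pentafluorophenyl member's barrier by -5.0 kcal/mol and the 3-fluorophenyl member's by -4.4 kcal/mol: the gap (the 3-fluorophenyl member's barrier less the pentafluorophenyl member's) goes from +2.0 kcal/mol to +2.6 kcal/mol and so moves by 0.6 kcal/mol. For the 44 pairs counted in this class, which 32 reactions make up, 4.4 kcal/mol is the median size of a barrier's move and 0.5 kcal/mol that of a gap's; eight of ten gaps move by 0.8 kcal/mol or less; of the 12 pairs whose gap is called at B3LYP/def2-SVP, the order is kept at B3LYP-D3(BJ)/def2-SVP by 10, turned round by none and too close to call for 2; the count holds this pair too. Where a further pair of the class comes in, the gap at B3LYP/def2-SVP stands for the gap at B3LYP-D3(BJ)/def2-SVP, give or take 0.8 kcal/mol in eight cases of ten; the barriers themselves move at least twice as far: 4.4 kcal/mol in the median against 0.5 kcal/mol; what is counted is how the change of level carries through a pair, not the error of either level. This pair's gap moves by 0.6 kcal/mol, within the 0.8 kcal/mol that eight of ten keep; the order of the two holds, with the pentafluorophenyl member the lower at B3LYP/def2-SVP as at B3LYP-D3(BJ)/def2-SVP.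

How often such an estimate holds was counted on some computed cases of the class; for further cases it may hold less often.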